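In `C[n:9]1[n:6][n:5][c:4](-c2ccc(-c3ccc(F)cc3)o2)[n:1]1>>C[N-:9][N+:1]#[C:4]c1ccc(-c2ccc(F)cc2)o1.[N:6]#[N:5]` two bonds have to break, C4-N5 and N9-N6. As drawn, from left to right, this step is a loss of dinitrogen from a 2,5-disubstituted tetrazole to a nitrile imine.

The reactant is built around one five-membered ring of four nitrogens and one carbon, running N9, N6, N5, C4, N1 and back to N9. N9 carries a methyl group. C4 carries a furan ring, attached through one of the two carbons next to the furan oxygen. The other carbon next to that oxygen carries a fluorophenyl group, with the fluorine para to the furan. N1, N5 and N6 carry nothing beyond their ring neighbours. N1 sits between the two substituted ring atoms, C4 and N9, while N5 and N6 make up the unsubstituted side of the ring. The methyl group, the furan and the fluorophenyl ring take part in none of the bond changes; every reacting atom is a member of the five-membered ring.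

No pair of atoms has to be newly joined, because every bond in the new arrangement joins two atoms that are already neighbours in the ring. Cutting C4-N5 and N9-N6 opens the ring at two places and divides its five atoms into two sets: N5 and N6 on one side, and C4, N1 and N9 on the other. N5 and N6 now have only each other as neighbours and leave as dinitrogen, with N6-N5 a triple bond. The other three atoms remain an open chain. In it, C4-N1 is a triple bond, and N1 bears a formal positive charge. N9, at the end of the chain, bears a formal negative charge and its methyl group, and C4 bears the furan.

In this class one molecule passes through the saddle point; level, geometries and harmonic frequencies: B3LYP-D3(BJ)/def2-SVP; an ideal gas, 298.15 K, 1 atm; barriers count from the reactant at its lowest located minimum. From electronic to Gibbs free energy a barrier adds three changes: zero-point energy, thermal enthalpy, and entropy times minus the temperature. 43.6 kcal/mol in electronic energy, 38.8 kcal/mol in free energy: a correction of -4.8 kcal/mol. By itself the entropy term is -1.7 kcal/mol: on one molecule's way to the saddle point, translation and nearly all rotation stay as they were. In the 197 reactions counted for this class the median correction is -4.7 kcal/mol, four in five from -5.0 kcal/mol to -4.1 kcal/mol; here it lies inside that range. For a further reaction of the class: its electronic barrier less 4.7 kcal/mol, margin 0.6 kcal/mol: enough in at least four of five counted reactions. Here: 38.9 kcal/mol with the median correction, 38.8 kcal/mol by the calculation: 0.1 kcal/mol apart, inside the margin.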